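Notes to self on one step, so I can come back to it later. The forecaster saw the structures, the bonds that change, the level and the medium. It saw no number of the calculation: no barrier, no length, no bond order, no charge.

The step as drawn: `COc1ccc([C:4]#[N+:2][O-:9])cc1.CO[C:5]#[CH:6]>>COc1ccc(-[c:4]2[n:2][o:9][cH:6][c:5]2OC)cc1`.

The step drawn here, read from left to right, is a 1,3-dipolar cycloaddition of a nitrile oxide to an alkyne.

Partner A is `COc1ccc([C:4]#[N+:2][O-:9])cc1`, which bears N2, C4 and O9, and partner B is `[CH:6]#[C:5]OC`, which bears C5 and C6.

Reading the drawing first. In partner A the chain runs from C4 through N2 to O9, with a triple bond between C4 and N2, a formal positive charge on N2 and a formal negative charge on O9. The aryl ring on C4 carries a methoxy group para to the chain. In partner B a triple bond joins C5 and C6; C5 carries a methoxy group and C6 carries a hydrogen. Two bonds form, C4-C5 and O9-C6. The product has a ring of five atoms. Going round it one meets C4, N2, O9, C6 and C5. The aryl ring stays on C4 and the methoxy group stays on C5, so these two substituents end up on neighbouring ring atoms.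

Now the forecast, barrier side. The forecaster judged this orientation to be the less favourable of the two. It reasoned that the oxygen on C5 would make C6 the nucleophilic end of the alkyne, and that C4 would be the electrophilic end of the dipole. The natural pairing would then be C4 with C6, so the drawn pairing should lose the strongest orbital interaction and raise the barrier. The forecaster also thought that the methoxy group on the aryl ring would stabilise the dipole and raise the barrier slightly. It argued that the forming ring and the distorted dipole would pull the other way, though it was mistaken about the dipole, whose distortion costs energy and adds to the barrier. The forecaster concluded that the balance of these effects would fix its figure for the barrier.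

Forecast, geometry side. The forecaster assumed that the carbon-carbon bond would be more advanced than the carbon-oxygen bond. It thought that the mismatch of polarities would bring the two distances close to each other. The forecaster reasoned that a strongly exothermic step should reach its transition state early, with both forming bonds still long.

Now the calculation. For the energies, what follows is electronic energy at ωB97X-D/def2-TZVP on geometries from B3LYP-D3(BJ)/def2-SVP in the gas phase, with each barrier counted from the separated molecules, wherever nothing else is named.

One figure for the climb is an 11.7 kcal/mol barrier above the separated molecules, in electronic energy at B3LYP-D3(BJ)/def2-SVP in the gas phase. The other is an 18.9 kcal/mol barrier above the separated molecules, in electronic energy at ωB97X-D/def2-TZVP//B3LYP-D3(BJ)/def2-SVP in the gas phase, and the blind forecast of 16.0 kcal/mol for the barrier in electronic energy above the separated molecules at ωB97X-D/def2-TZVP//B3LYP-D3(BJ)/def2-SVP in the gas phase proved 2.9 kcal/mol too low.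

What does reaching the saddle point cost each partner? The electronic distortion energy of partner B at B3LYP-D3(BJ)/def2-SVP in the gas phase, 7.8 kcal/mol, is smaller than that of partner A, 16.8 kcal/mol. Against that cost stands an electronic interaction energy of -13.0 kcal/mol between the two distorted partners at the transition state at B3LYP-D3(BJ)/def2-SVP in the gas phase. On the frontier orbitals, the gap from the HOMO of partner B to the LUMO of partner A at B3LYP-D3(BJ)/def2-SVP, 5.4 eV, is smaller than the gap from the HOMO of partner A to the LUMO of partner B at B3LYP-D3(BJ)/def2-SVP, 7.4 eV. Over the whole step the calculation has a reaction energy of -83.1 kcal/mol between the separate, relaxed molecules of the two sides, in electronic energy at ωB97X-D/def2-TZVP//B3LYP-D3(BJ)/def2-SVP in the gas phase.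

On to the geometry. The optimised structure has C4-C5 at 2.22 Å at the transition state, and the forecast of 2.20 Å for C4-C5 proved 0.02 Å too short, which counts as a hit.

The oxygen end of the new ring sits at O9-C6 at 2.33 Å; the forecast of 2.38 Å for O9-C6 proved 0.05 Å too long, which counts as a hit.

For scale, the closed ring has C4-C5 at 1.44 Å at the product end of the path and O9-C6 at 1.35 Å.

How far have the bonds come at the saddle point? Bond orders are Wiberg bond orders in the IAO basis and charges are IAO charges, at B3LYP-D3(BJ)/def2-SVP. The bond order of C4-C5 at the transition state, 0.25, and that of O9-C6, 0.21, are about the same. C4-C5 has made 22% of its change in bond order at the transition state, and O9-C6 has made 18% of its change in bond order. The bonds already present in the partners carry a bond order of 1.42 for N2-O9, a bond order of 2.08 for C4-N2 and a bond order of 2.49 for C5-C6. Along the path the bonds change in one stage. On average the two forming bonds stand at 20% of their change in bond order at the transition state.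

The blind forecast that the transition state would be early holds: the saddle point is early.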